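What do the drawn structures say before any energy is known? In `C/C=C/[CH2:4][Br:2]` the carbon C4 is a methylene group that carries the bromine Br2. Its other neighbour is one end of a double bond, and a methyl group sits on the remote end of that double bond. The second reactant, `[Cl-:3]`, is a bare anion. To reach `C/C=C/[CH2:4][Cl:3]` and `[Br-:2]`, Cl3-C4 forms and C4-Br2 breaks.

How high should the climb be? The forecaster reasoned that the neighbouring double bond would overlap with the orbital on the central carbon that binds both halogens, and that this would ease the passage compared with a plain primary bromide. It thought the remote methyl group would add only a slight electron release. The approach from the rear was expected to be open, since neither the reacting carbon nor its neighbour is branched. The forecaster assumed that the anion would be weakly solvated in a polar aprotic continuum, so it expected a reactive nucleophile.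

Which side should lie deeper? The forecaster argued that the new bond to chlorine would be the stronger one, while it thought the departing anion would be stabilised less by the continuum. It expected the bond strengths to decide the balance.

What must be fixed before a number means anything? The convention: what follows is electronic energy at ωB97M-V/def2-TZVP on geometries from B3LYP-D3(BJ)/ma-def2-SVP (with p functions on hydrogen) in a conductor-like polarizable continuum model of acetonitrile wherever nothing else is named, with each barrier counted from the separated molecules; the geometries were optimised in that medium too. With that settled, the saddle point stands at a barrier of 13.3 kcal/mol in electronic energy above the separated molecules at ωB97M-V/def2-TZVP//B3LYP-D3(BJ)/ma-def2-SVP (with p functions on hydrogen) in a conductor-like polarizable continuum model of acetonitrile. On the height, the blind forecast of 13.0 kcal/mol for the barrier in electronic energy above the separated molecules at ωB97M-V/def2-TZVP//B3LYP-D3(BJ)/ma-def2-SVP (with p functions on hydrogen) in a conductor-like polarizable continuum model of acetonitrile came out 0.3 kcal/mol too low, which counts as a hit.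

How does the product side stand against the reactant side? The exchange of halides comes with a reaction energy in electronic energy between the separate, relaxed molecules of the two sides at ωB97M-V/def2-TZVP//B3LYP-D3(BJ)/ma-def2-SVP (with p functions on hydrogen) in a conductor-like polarizable continuum model of acetonitrile that comes to -6.0 kcal/mol. The blind forecast of -5.0 kcal/mol for the reaction energy in electronic energy between the separate, relaxed molecules of the two sides at ωB97M-V/def2-TZVP//B3LYP-D3(BJ)/ma-def2-SVP (with p functions on hydrogen) in a conductor-like polarizable continuum model of acetonitrile came out 1.0 kcal/mol too high, which counts as a hit.

Is that one barrier the only figure this saddle point can carry? Changing nothing but the method, with the saddle point and the minima on both sides kept as optimised at B3LYP-D3(BJ)/ma-def2-SVP (with p functions on hydrogen), the barrier in electronic energy above the separated molecules in a conductor-like polarizable continuum model of acetonitrile comes to 9.0 kcal/mol at B3LYP-D3(BJ)/ma-def2-SVP (with p functions on hydrogen), 7.4 kcal/mol at B3LYP-D3(BJ)/def2-TZVP, 14.2 kcal/mol at M06-2X/def2-TZVP, 14.0 kcal/mol at ωB97X-D/def2-TZVP and 13.3 kcal/mol at ωB97M-V/def2-TZVP.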